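Chloro member: `Cl[C:9](=[CH2:8])[CH:1]=[O:2].CO[C:4](OC)=[CH2:3]>>CO[C:4]1(OC)[CH2:8][C:9](Cl)=[CH:1][O:2][CH2:3]1`

Fluoro member: `F[C:9](=[CH2:8])[CH:1]=[O:2].CO[C:4](OC)=[CH2:3]>>CO[C:4]1(OC)[CH2:8][C:9](F)=[CH:1][O:2][CH2:3]1`

One class holds both reactions shown: taken from left to right as drawn, either one is a hetero-Diels-Alder reaction of a heterodiene with an alkene.

The chloro member and the fluoro member have the same alkene on the left-hand side: C3 is a methylene end, double-bonded to C4, and C4 carries two methoxy groups. Its partner on that side is a heterodiene with the atoms O2, C1, C9 and C8 in a row, C1 being an aldehyde carbon and C8 a methylene end. The right-hand side of each reaction holds a single molecule, a six-membered ring that runs through C4, C8, C9, C1, O2 and C3, with O2 as its one oxygen atom. For both reactions alike, C8-C4 and O2-C3 are new bonds. C8-C9, C1-O2 and C4-C3, double on the left-hand side, each drops to a single bond, and C9-C1 rises to a double bond. The one group that is changed is the halogen on C9: chlorine in the chloro member, fluorine in the fluoro member. On the left-hand side it sits on C9, an atom whose bonds to C8 and C1 both change, and next to C8, a carbon that gains a new bond. On the right-hand side it sits on the same atom, now a ring carbon of the C9-C1 double bond.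

Reactants and products keep the structures optimised at B3LYP-D3(BJ)/def2-SVP, at whichever level their energy is computed; lower means more negative or less positive, and a lower member is named only where the two differ by more than 1.0 kcal/mol; the reaction energies compared are electronic ones, for the gas phase; one definition serves both members: right-hand side less left-hand side, taken between the separate, relaxed molecules of the two sides.

Taken at M06-2X/def2-TZVP, the reaction energy is -31.0 kcal/mol in the chloro member's case and -28.9 kcal/mol in the fluoro member's, so that the chloro member lies 2.1 kcal/mol lower.

The chloro member has a reaction energy of -30.2 kcal/mol at ωB97M-V/def2-TZVP, the fluoro member one of -27.9 kcal/mol: a difference of 2.3 kcal/mol, and the chloro member lies lower.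

The difference, the fluoro member's reaction energy less the chloro member's, is itself a reaction energy: that of a formal exchange, the fluoro member's reaction run forwards and the chloro member's run backwards.

On going from M06-2X/def2-TZVP to ωB97M-V/def2-TZVP the reaction energy of the chloro member shifts by +0.8 kcal/mol, the one of the fluoro member by +1.0 kcal/mol; that takes the difference from +2.1 kcal/mol to +2.3 kcal/mol: a change of 0.2 kcal/mol.

For this class the count runs over 112 pairs, which draw on 141 reactions: 0.3 kcal/mol is the median size of a difference's change, 0.5 kcal/mol that of a reaction energy's shift; in eight pairs out of ten the change is 0.5 kcal/mol or less; a lower member can be named at M06-2X/def2-TZVP in 85 pairs: at ωB97M-V/def2-TZVP the same member is lower in 80, the other in none, and the call is too close in 5; this pair is part of that count.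

If the pair is a new one of this class, the difference at M06-2X/def2-TZVP is kept as the estimate at ωB97M-V/def2-TZVP, with 0.5 kcal/mol either way covering eight cases out of ten; the lower member stays the lower in 80 of 85 pairs that can be ranked; for a single reaction energy the median shift is 0.5 kcal/mol, above the difference's 0.3 kcal/mol yet under two times that; what is measured is the change of level, not the error of either level.

This pair: a change of 0.2 kcal/mol in the difference, within the 0.5 kcal/mol that covers eight pairs in ten; at M06-2X/def2-TZVP as at ωB97M-V/def2-TZVP, the lower reaction energy belongs to the chloro member.

How often such an estimate holds was counted on some computed cases of the class; for further cases it may hold less often.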